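I look at the reactant, `C[N:8]1C[C@@H:6]1[C@:1]1(O)N[C:9]1=O`, and sort out what sits where. I see two three-membered rings. One ring holds N8, a methylene carbon and C6. N8 carries a methyl group. The other ring holds C1, a nitrogen with one hydrogen, and C9. C9 is a carbonyl carbon. C1 carries a hydroxyl group. The two rings are joined through C1 and C6.

Now the product, `C[N:8]1C[CH:6]=[C:1](O)N[C:9]1=O`. I count one six-membered ring: N8, the methylene carbon, C6, C1, the nitrogen with its hydrogen, and C9. The methyl group sits on N8, the hydroxyl group on C1, the carbonyl oxygen on C9. I set the two pictures side by side and list the changes. C9-C1 breaks. N8-C6 breaks. N8-C9 forms. C1-C6 rises to a double bond. That opens both small rings. I commit to that list. The four reacting atoms, N8, C6, C1 and C9, form a ring of four at the transition state.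

What would one expect from the structures alone? The forecaster reasoned that the ring with the carbonyl group would be the most fragile part. It reasoned that a carbonyl carbon in so small a ring should give up its bond to C1 as soon as N8 approaches. It thought that the hydroxyl group on C1 would support the enol character growing there. The forecaster judged the bond from N8 to C6 to be the sturdier one, and it expected that bond to give way only once C1 had enough double-bond character toward C6. The forecaster therefore expected the carbon-carbon bond to be largely broken at the saddle point and the nitrogen-carbon bond only moderately stretched. C9-C1 was expected to break further than N8-C6 at the saddle point. The forecaster reasoned that two small rings traded for one six-membered ring should put the product well below the reactant. It expected the same feature to make the saddle point cheap to reach.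

Now the saddle point itself. How long are the three bonds there? For the lengths the calculation gives 1.54 Å for C9-C1 and 1.81 Å for N8-C6 and 1.68 Å for N8-C9 at the transition state. On the carbon-carbon bond of the carbonyl ring: the forecast of 2.05 Å for C9-C1 was 0.51 Å too long. On the nitrogen-carbon bond of the other ring: the forecast of 1.80 Å for N8-C6 was 0.01 Å too short, which counts as a hit.

Next I want each bond's share of its change. A word on the measures: charges are IAO charges and bond orders are Wiberg bond orders in the IAO basis, at B3LYP-D3(BJ)/def2-SVP on the data set's geometries. For the two breaking bonds, C9-C1 stands at 19% of its change in bond order at the transition state, and N8-C6 stands at 43% of its change in bond order. On these two bonds: the blind forecast that C9-C1 would be further along than N8-C6 at the transition state does not hold: at the transition state, N8-C6 is further along than C9-C1. In bond orders, the bond order of C9-C1 at the transition state, 0.71, is larger than that of N8-C6, 0.56.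

What of the new bond? N8-C9 stands at 58% of its change in bond order at the transition state. Set against the carbon-carbon bond: at the transition state, C9-C1 is less advanced than N8-C9. And the bond between the former rings? The calculation gives a C1-C6 bond order of 1.08 at the transition state.

Where does the saddle point stand overall? On average the three forming and breaking bonds stand at 40% of their change in bond order, and this is a central transition state.

Does charge pile up on the four atoms? The calculation gives C9 with a charge of 0.45 e at the transition state and N8 with a charge of -0.19 e. It also gives C6 with a charge of 0.00 e and C1 with a charge of 0.18 e.

Only now do I ask how high the climb is. The convention comes ahead of the number: barriers are counted from the reactant as the data set optimised it on its own; unless something else is named they are given in electronic energy, in the gas phase, at B3LYP-D3/TZVP. Bond orders and charges are ours, at B3LYP-D3(BJ)/def2-SVP on the geometries of the RGD1 data set; the energies are that set's own, at B3LYP-D3/TZVP; the set assigned the saddle point to this reaction with a trained classifier, and it reports no path followed from it at a DFT level. The data set lists this step in the opposite direction: the side told here as the reactant is the one that it lists as the product, and the barrier told here is counted from the data set's own energies of the saddle point and of that side. The calculation gives a barrier of 46.5 kcal/mol in electronic energy at B3LYP-D3/TZVP in the gas phase (above the reactant as the data set optimised it on its own). On the barrier: the blind forecast of 16.0 kcal/mol for the barrier in electronic energy at B3LYP-D3/TZVP in the gas phase (above the reactant as the data set optimised it on its own) was 30.5 kcal/mol too low. How do the two sides compare? The calculation gives a -73.6 kcal/mol reaction energy in electronic energy at B3LYP-D3/TZVP in the gas phase (between the molecules of the two sides, each as the data set optimised it on its own). For the way back it gives a reverse barrier of 120.2 kcal/mol in electronic energy at B3LYP-D3/TZVP in the gas phase (above the product as the data set optimised it on its own).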